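Question: how high is the barrier of the step `C=C(C)/[C:1](=[N:2]/[H])[O:7]C.C[C:8]#[CH:6]>>C=C(C)[C:1]#[N:2].C[C:8](=[CH2:6])[O:7]C`, and how far does that number differ from level to level?

Two bonds have to be made, C6-H2 and C8-O7, and two have to be broken, H2-N2 and O7-C1. Read from the structures, hydrogen H2 leaves N2 and ends on C6, the terminal carbon of the triple bond. The methoxy oxygen O7 leaves C1 and ends on C8, the carbon that carries the methyl group. C1 and N2, joined by a double bond as drawn, end as the cyano group of `C=C(C)[C:1]#[N:2]`. C8 and C6, joined by a triple bond as drawn, end as the double bond of `[CH2:6]=[C:8](C)[O:7]C`. All of this belongs to the same step, and at its saddle point the reacting atoms C1, N2, H2, C6, C8 and O7 form a ring of six atoms.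

The saddle point and the minima on both sides were optimised at B3LYP-D3(BJ)/def2-SVP in the gas phase, and each other level is a single point on those geometries. Two questions are open. What does going from the geometry's own level to another level do to the barrier? And what are the barrier and the reaction energy at each level?

Unless something else is named, an energy here is an electronic energy at B3LYP-D3(BJ)/def2-SVP in the gas phase, and a barrier is counted from the separated molecules.

Begin with the level that has the basis set of the geometry's own level and no dispersion term in its name. Here the calculation finds that set against B3LYP-D3(BJ)/def2-SVP, B3LYP/def2-SVP//B3LYP-D3(BJ)/def2-SVP raises the barrier, counted from the separated molecules, by 7.0 kcal/mol, both in electronic energy in the gas phase. Next comes a level with another functional and another basis set. For this step, set against B3LYP-D3(BJ)/def2-SVP, M06-2X/def2-TZVP//B3LYP-D3(BJ)/def2-SVP raises the barrier, counted from the separated molecules, by 8.5 kcal/mol, both in electronic energy in the gas phase.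

Now the barriers themselves, in the same order, with the geometry's own level in front. In the calculation, on the geometries optimised at B3LYP-D3(BJ)/def2-SVP, the saddle point's and those of the minima on both sides, the barrier in electronic energy above the separated molecules in the gas phase comes to 52.5 kcal/mol at B3LYP-D3(BJ)/def2-SVP, 59.4 kcal/mol at B3LYP/def2-SVP and 60.9 kcal/mol at M06-2X/def2-TZVP.

There remains the energy of the right-hand side against the left-hand side, again in the same order of levels. The calculation assigns the step a reaction energy of -23.1 kcal/mol in electronic energy between the separate, relaxed molecules of the two sides at B3LYP-D3(BJ)/def2-SVP in the gas phase. Next stands a reaction energy of -23.4 kcal/mol in electronic energy between the separate, relaxed molecules of the two sides at B3LYP/def2-SVP//B3LYP-D3(BJ)/def2-SVP in the gas phase. The third entry is a reaction energy of -22.4 kcal/mol in electronic energy between the separate, relaxed molecules of the two sides at M06-2X/def2-TZVP//B3LYP-D3(BJ)/def2-SVP in the gas phase.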